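At the reactant end of the path, before any bond has started to change, the molecule is an open chain, and the step as drawn with its labelled atoms is `CC(C)C[C:9](/[CH:7]=[CH:5]\[CH:2]=[CH2:1])=[C:4]=O>>CC(C)C[C:9]1=[CH:7][CH:5]=[CH:2][CH2:1][C:4]1=O`. As drawn, from left to right, this step is a six-electron ring closure of a dienylketene to a cyclohexa-2,4-dienone. The reactant `[CH2:1]=[CH:2]/[CH:5]=[CH:7]\[C:9](=[C:4]=O)CC(C)C` holds an unbroken run of six carbon atoms: C1, C2, C5, C7, C9 and C4, in that order. C1 is a methylene end, doubly bonded to C2. C2 and C5 each carry one hydrogen and are joined by the single bond C5-C2. C7 also carries one hydrogen, and the double bond C7-C5 is drawn cis, with C2 and C9 on the same side. C9 is the substituted carbon of the ketene. It carries the isobutyl group, a methylene linking it to a branched carbon with two methyl groups, and it is joined to C7 by the single bond C9-C7 and to C4 by the double bond C4-C9. C4 is the central ketene carbon; it bears no hydrogen, and its remaining partner is the oxygen, to which it is doubly bonded. The two ends of the run are thus C1, with its two hydrogens, and C4, with its oxygen.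

One new bond joins these ends: C4-C1 forms, so a six-membered ring closes through C1, C2, C5, C7, C9 and C4. No bond breaks in this step, and the product `CC(C)C[C:9]1=[CH:7][CH:5]=[CH:2][CH2:1][C:4]1=O` is an isomer of the reactant. The other five bonds of the ring shift between double and single as the drawn structures require. C4-C9 drops to a single bond, and C9-C7 rises to a double bond. C7-C5 drops to a single bond, and C5-C2 rises to a double bond. C2-C1 drops to a single bond. In the product, C4 is a ring ketone carbon flanked by C1 and C9, and its double bond to oxygen remains. C1 is a ring methylene between C4 and C2, still with its two hydrogens. C7, C5 and C2 each keep their single hydrogen, and no hydrogen moves from one atom to another. C9 keeps the isobutyl group, the one substituent on the reacting carbons. A bond's progress is the share made of its change in Wiberg bond order from end to end of the path; the energies, electronic, in the gas phase, at B3LYP-D3(BJ)/def2-SVP, count from the minimum at the reactant end of the path. This step's barrier is 6.9 kcal/mol and its reaction energy -32.9 kcal/mol. At the saddle point C4-C1 measures 2.26 Å (bond order 0.26). There the forming bond has come 26% of its way; in its class, 94 steps computed alike, the median is 28% and eight of ten lie between 25% and 29%: this step lies at the lower edge of that span, within a point of its end. Of these steps the half with a reaction energy of -28.2 kcal/mol or under has its saddle points at a median of 27%, the other half at 28%: within a point of each other: in this class the two halves do not part; this step is of the more downhill half. Its class beside two others computed alike, in the order of their median reaction energies; each gives that median and the median of how far the bonds have come at the saddle points: 67 steps of the kind a diimide reduction of an alkyne: -89.5 kcal/mol, 15%; this step's own class, 94 steps: -28.2 kcal/mol, 28%; 143 steps of the kind a [2+2] cycloreversion of a beta-lactone to a ketene and a carbonyl compound: +25.4 kcal/mol, 62%. In this step's class the bonds have come within 3 points of the class's median in eight of ten or more of the steps: so much to allow for on a next step of the class.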